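I start at the reactant end of the path, with both molecules as drawn. The step in full is `C[Se:7]C.C1CC1[C:2](=[O:6])[O:5][OH:4]>>C[Se:7](C)=[O:4].C1CC1[C:2]([OH:6])=[O:5]`. The step drawn here, read from left to right, is an oxidation of a selenide to the selenoxide by a peracid. I read the left side. Se7 carries two methyl groups. The peracid has a three-membered carbon ring. That ring bears the carbonyl carbon C2. C2 has a double bond to O6 and a single bond to O5. O5 is joined to O4, and O4 carries H4. So the chain runs C2, O5, O4, H4.

Now the right side. Se7 carries O4 on the selenoxide. The former H4 sits on O6 in the acid. I list the changes. Se7-O4 forms. H4-O6 forms. O4-H4 breaks. O4-O5 breaks. That makes two bonds formed and two broken. At C2 the drawing changes too. O5-C2 rises to a double bond. C2-O6 drops to a single bond. I still have to find the height of the barrier, its place on the path and the order of the changes. I will ask about each when the path gets there.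

I fix my terms now. By bond order is meant the Wiberg bond order in the IAO basis, by charge the IAO charge. Unless something else is named, an energy here is an electronic energy at B3LYP-D3(BJ)/def2-SVP in the gas phase and a barrier is counted from the complex of the two partners.

I begin with Se7-O4 and O4-O5. Once 3% of the stretch of the path in which the bonds change lies behind, the electronic energy at B3LYP-D3(BJ)/def2-SVP in the gas phase has come to 6.5 kcal/mol above the complex of the two partners; Se7-O4 measures 2.61 Å (bond order 0.10), H4-O6 measures 1.80 Å (0.09), O4-H4 measures 0.99 Å (0.76), O4-O5 measures 1.49 Å (0.88).

Where does the transition state lie? The transition state lies at 36% of the stretch of the path in which the bonds change. How high does it stand? In the calculation the climb comes out as a 10.4 kcal/mol barrier at B3LYP-D3(BJ)/def2-SVP in the gas phase, in electronic energy, above the complex of the two partners. Beside it stands an 18.4 kcal/mol barrier at ωB97M-V/def2-TZVP//B3LYP-D3(BJ)/def2-SVP in the gas phase, in electronic energy, above the complex of the two partners. How far have the bonds come there? Judged by how far the bond changes have come at the transition state, 24% on average (under 40% early, over 60% late), the transition state is early; the per cent of the stretch says where it lies on the way, which is another measure. Where does O4-H4 stand at that point? Se7-O4 is further along than O4-H4 at the transition state, and at the transition state, O4-O5 is further along than O4-H4.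

Do the bonds change together or one after the other? Along the path O4-O5 changes before O4-H4, and along the path Se7-O4 changes before H4-O6. Along the path H4-O6 and O4-H4 change together. The path has a single stage.

I turn to H4 next. The bonds to look at are O4-H4 and H4-O6. Once 50% of the stretch of the path in which the bonds change lies behind, the electronic energy at B3LYP-D3(BJ)/def2-SVP in the gas phase has come to 9.6 kcal/mol above the complex of the two partners; Se7-O4 measures 2.15 Å (bond order 0.55), H4-O6 measures 1.69 Å (0.14), O4-H4 measures 1.01 Å (0.72), O4-O5 measures 1.93 Å (0.40).

From the point at 50% of that stretch the energy has 49.2 kcal/mol yet to fall to the minimum at the product end of the path. The calculation gives a -39.6 kcal/mol reaction energy at B3LYP-D3(BJ)/def2-SVP in the gas phase, in electronic energy, between the minima at the two ends of the path.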